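`O=c1o[cH:4][c:8](C(F)(F)F)[cH:1][cH:6]1.C[C:5]#[C:2]C`

In the pyrone ring, C4 carries a hydrogen and stands between the ring oxygen and C8, and C8 bears the trifluoromethyl group. C6 also carries a hydrogen and is bonded to C1 and to the carbonyl carbon of the ester group. C1 links C6 to C8. In the alkyne, C5 and C2 each carry one methyl group. As drawn, the reaction is `O=c1o[cH:4][c:8](C(F)(F)F)[cH:1][cH:6]1.C[C:5]#[C:2]C>>C[C:5]1=[C:2](C)[C@@H:4]2OC(=O)[C@H:6]1[CH:1]=[C:8]2C(F)(F)F`.

As drawn, from left to right, this step is a Diels-Alder reaction of a 2-pyrone with an alkyne.

Two bonds form, C6-C5 and C4-C2. In the drawn product the ring oxygen and the carbonyl carbon make a bridge between C4 and C6, C5 and C2 are joined by a double bond, and C1 and C8 by another.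

From the structures the forecaster expected the ring oxygen to push electron density onto C4, probably wrongly, since within the diene that density goes to C8 and C6. The forecaster mistook C4 for the more nucleophilic terminus, which in this pyrone is C6, and from that premise it concluded that C4-C2 would change before C6-C5. The forecaster thought that the trifluoromethyl group and the carbonyl would drain the ring, and it judged that the alkyne would be the richer partner. It argued that the step would have to pay for the delocalization of the ring and for bending the alkyne. These costs were expected to give a barrier above that of an activated alkene partner. The forecaster reasoned that two stiff partners would place the transition state centrally on the path. It expected a single stage with no intermediate.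

What follows is electronic energy at B3LYP-D3(BJ)/def2-SVP in the gas phase wherever nothing else is named, with each barrier counted from the complex of the two partners. The charges are IAO charges and the bond orders are of Wiberg's kind, in the IAO basis.

Look at C6-C5 and C4-C2: 2% into the stretch of the path in which the bonds change, the electronic energy at B3LYP-D3(BJ)/def2-SVP in the gas phase stands at 15.5 kcal/mol above the complex of the two partners; C6-C5 is 2.71 Å long (bond order 0.05), C4-C2 is 2.56 Å long (0.07).

Where does the transition state lie? The transition state lies at 38% of the stretch of the path in which the bonds change.

Two figures describe the height of this saddle point. The calculation gives a barrier of 29.1 kcal/mol in electronic energy above the complex of the two partners at ωB97M-V/def2-TZVP//B3LYP-D3(BJ)/def2-SVP in the gas phase. The path's own energy profile carries a barrier of 26.9 kcal/mol in electronic energy above the complex of the two partners at B3LYP-D3(BJ)/def2-SVP in the gas phase. The blind forecast of 29.0 kcal/mol for the barrier in electronic energy above the complex of the two partners at B3LYP-D3(BJ)/def2-SVP in the gas phase lies 2.1 kcal/mol over the calculated value.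

Turning to the character of the saddle point, the blind forecast that the transition state would be central does not hold: the two forming bonds have made 34% of their change in bond order at the transition state, on average: by that measure (under 40% early, over 60% late) it is early; where it lies on the way, in per cent of the stretch, is another measure.

Do the two new bonds change together or one after the other? The blind forecast that C4-C2 would change before C6-C5 along the path has the numbers leaning its way: the lengths and bond orders put C4-C2 ahead, though not by enough on every measure for a firm call.

On the form of the profile, the forecast that the path would run in one stage holds: the path runs in one stage.

Return to C6-C5 and C4-C2: 97% into the stretch of the path in which the bonds change, the electronic energy at B3LYP-D3(BJ)/def2-SVP in the gas phase stands at 15.1 kcal/mol below the complex of the two partners; C6-C5 is 1.68 Å long (bond order 0.88), C4-C2 is 1.56 Å long (0.94).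

At 97% of that stretch the path is not yet at its end: the energy there lies 13.4 kcal/mol above the minimum at the product end of the path. The step has a reaction energy in electronic energy between the minima at the two ends of the path at B3LYP-D3(BJ)/def2-SVP in the gas phase that comes to -28.5 kcal/mol.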